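Trust only what is drawn, and start there. The step as drawn: `[CH:2]#[N+:5][O-:6].c1coc([C:7]#[N:3])n1>>c1coc(-[c:7]2[o:6][n:5][cH:2][n:3]2)n1`

On the left, C2 carries a single hydrogen and is otherwise bonded to N5 alone, by a triple bond. N5 bears a formal positive charge, and O6, bonded to N5 alone, bears a formal negative charge. The second partner has C7 drawn with a triple bond to N3 and a single bond to a ring carbon. That ring has five atoms, one oxygen and one nitrogen among them, and the carbon in question stands between these two heteroatoms. No atom of that ring carries a label. On the right, C2 is joined to N3 and O6 to C7, so a ring closes, and its atoms run C7, O6, N5, C2, N3. Two bonds form: C2-N3 and O6-C7. N5 keeps both C2 and O6 as neighbours, C7 keeps N3 and its ring carbon, and the hydrogen stays on C2. Each of C2-N5 and N3-C7 is drawn triple on the left and as a ring bond on the right. As drawn, from left to right, this step is a 1,3-dipolar cycloaddition of a nitrile oxide to a nitrile.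

A figure deserves belief only with its terms stated: the level is B3LYP-D3(BJ)/def2-SVP in the gas phase and the energies are given in electronic energy, unless something else is named; a barrier is counted from the complex of the two partners. Likewise, the bond orders are of Wiberg's kind, in the IAO basis. The path runs in one stage.

Where does the transition state lie, and how do C2-N3 and O6-C7 stand there? At 28% of the stretch of the path in which the bonds change the electronic energy at B3LYP-D3(BJ)/def2-SVP in the gas phase is 17.9 kcal/mol above the complex of the two partners, with C2-N3 at 1.99 Å (bond order 0.35), O6-C7 at 2.30 Å (0.20). How high does this arrangement of C2, N3, O6 and C7 stand? The calculation finds a barrier in electronic energy above the complex of the two partners at B3LYP-D3(BJ)/def2-SVP in the gas phase that comes to 17.9 kcal/mol, and beside it stands a barrier in electronic energy above the complex of the two partners at ωB97M-V/def2-TZVP//B3LYP-D3(BJ)/def2-SVP in the gas phase that comes to 20.3 kcal/mol.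

How far have the forming bonds C2-N3 and O6-C7 come at this point, taken as a pair? The two forming bonds have made 22% of their change in bond order at the transition state, on average: by that measure (under 40% early, over 60% late) it is early; where it lies on the way, in per cent of the stretch, is another measure. Do C2-N3 and O6-C7 change in concert, or one after the other? Along the path C2-N3 changes before O6-C7. And at what point of the stretch is each of them half changed? C2-N3 is half changed at 43% of the stretch of the path in which the bonds change, and O6-C7 is half changed at 66% of that stretch.

Where do C2-N3 and O6-C7 stand on the far side of the saddle point? At 98% of the stretch of the path in which the bonds change the electronic energy at B3LYP-D3(BJ)/def2-SVP in the gas phase is 40.2 kcal/mol below the complex of the two partners, with C2-N3 at 1.38 Å (bond order 1.22), O6-C7 at 1.47 Å (1.03). The point at 98% of that stretch is not the path's end: its energy stands 10.9 kcal/mol above the minimum at the product end of the path. The step as a whole has a reaction energy in electronic energy between the minima at the two ends of the path at B3LYP-D3(BJ)/def2-SVP in the gas phase that comes to -51.1 kcal/mol.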